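How does the step `COC(=O)[C:3]1=[C:9](c2ccccc2)[CH2:6][C:1](=[O:8])[CH2:4]1>>COC(=O)[C:3]([C:9](c1ccccc1)=[CH2:6])=[CH2:4].[C-:1]#[O+:8]` run, and how high is its barrier?

Let us start with the bonds that have to change. Two bonds must break, C6-C1 and C4-C1, and no new bond forms between atoms that were apart. The other four changes are changes of bond order. To see them, walk round the five-membered ring as drawn: C3, C9, C6, C1, C4, and back to C3. C3 carries the ester group and C9 carries the phenyl ring, and these two carbons share the one carbon-carbon double bond of the ring. C6 and C4 are methylene carbons. C1 is the ketone carbon, with O8 on it.

Now notice where the two breaking bonds meet. Both end at C1, so C1 leaves the ring with O8 still attached, as carbon monoxide, `[C-:1]#[O+:8]`. C1-O8 is drawn double in the ring and triple in carbon monoxide. Next look at the two ends that stay behind. C6 has lost its bond to C1, and C6-C9 rises to a double bond. C4 has lost its bond to C1, and C3-C4 rises to a double bond. C9-C3 drops to a single bond. Read along the chain and you have the diene `[CH2:4]=[C:3]([C:9](=[CH2:6])c1ccccc1)C(=O)OC`: methylene end C4, then C3 with the ester group, then C9 with the phenyl ring, then methylene end C6. The ester group and the phenyl ring stay as drawn. That leaves one question: how high is the pass that takes C1 out of the ring?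

No structure was relaxed in a solvent: each number there rests on single points at the gas-phase geometries and is set against the gas phase; energies are electronic, at B3LYP-D3(BJ)/def2-SVP, the barrier counted from the minimum at the reactant end of the path; 0.5 kcal/mol or less counts as about the same. For this loss of carbon monoxide the calculation finds a barrier of 54.2 kcal/mol in the gas phase. In the conductor-like model acetonitrile raises the barrier by 2.5 kcal/mol and toluene raises it by 1.4 kcal/mol. In SMD acetonitrile raises the barrier by 4.4 kcal/mol and toluene raises it by 3.4 kcal/mol. The two continuum models part most for toluene: SMD gives a barrier 2.0 kcal/mol higher than the conductor-like model. The charges are IAO charges. The labelled atoms are the ketone carbon C1 with O8, the methylene carbons C4 and C6, and the ring double-bond carbons C3 and C9; at them C6-C1 and C4-C1 break, C6-C9 and C3-C4 rise to double bonds, C9-C3 drops to a single bond, and C1-O8 is drawn triple in carbon monoxide. The labelled atoms bear 0.45 e less charge, whatever its sign, at the transition state than at the reactant end of the path. Of every 100 steps computed alike whose labelled atoms bear over 0.10 e less charge, signs aside, at the transition state, acetonitrile in the conductor-like model lowers the barrier in 31, leaves it about the same in 35 and raises it in 34: this step is one of the 34 with the higher barrier; in SMD acetonitrile raises this step's barrier.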